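The question is which bonds change when this nitrile sulfide meets this alkene, and how high the barrier of that step is in two kinds of calculation. In `Clc1ccc([C:4]#[N+:1][S-:2])cc1`, C4 carries a para-chlorophenyl ring and is triply bonded to N1, which bears the formal positive charge; S2, bonded to N1 alone, bears the formal negative charge. The partner `N#CC[CH:6]=[CH2:3]` is a terminal alkene: C3 is a methylene end with two hydrogens, and C6 bears one hydrogen and a cyanomethyl group, whose methylene carbon stands between the cyano group and the double bond. The step as drawn is `Clc1ccc([C:4]#[N+:1][S-:2])cc1.N#CC[CH:6]=[CH2:3]>>N#CC[C@H:6]1[C:4](c2ccc(Cl)cc2)=[N:1][S:2][CH2:3]1`. As drawn, from left to right, this step is a 1,3-dipolar cycloaddition of a nitrile sulfide to an alkene.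

The chain C4, N1, S2 of the nitrile sulfide and the alkene carbons C6 and C3 are the reacting atoms. Two bonds form, both between the partners. C4-C6 joins the aryl-bearing carbon to the substituted alkene carbon, and S2-C3 joins the sulfur to the methylene end. C4-N1 drops to a double bond, and C6-C3 drops to a single bond. The cyano group and the para-chlorophenyl ring are bystanders in the drawn bond changes.

The product `N#CC[C@H:6]1[C:4](c2ccc(Cl)cc2)=[N:1][S:2][CH2:3]1` has a new five-membered ring of one sulfur, one nitrogen and three carbons, and it carries neither of the formal charges of the nitrile sulfide. Its sulfur now bears a carbon as well as the nitrogen. C6 has become a stereocentre, with its hydrogen and cyanomethyl group, and it is drawn as one enantiomer.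

The geometries come from B3LYP-D3(BJ)/def2-SVP; the barriers, electronic energies in the gas phase, count from the separated molecules. Between M06-2X/def2-TZVP and ωB97M-V/def2-TZVP this step's barrier moves by -1.9 kcal/mol: from 11.0 kcal/mol to 9.1 kcal/mol. Its class, 453 steps computed alike, has a median of -1.4 kcal/mol for that change, with eight of ten from -2.0 kcal/mol to -0.9 kcal/mol: this step lies inside that span. In eight of ten or more of these steps the class's median, added to the barrier at M06-2X/def2-TZVP, gave the barrier at ωB97M-V/def2-TZVP to within 0.6 kcal/mol: on a next step of the class computed alike allow for that much. For this step the sum is 9.6 kcal/mol and the barrier at ωB97M-V/def2-TZVP 9.1 kcal/mol: 0.5 kcal/mol apart, within the allowance.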